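`C[Si](C)(C)O[C:7](=[CH2:4])[CH2:5][O:9][S@:2](C)=O`

Read the drawing first. The trimethylsilyloxy group sits on C7, the central carbon of the allyl unit. C4 is a bare methylene end, double-bonded to C7. C5 is a methylene single-bonded to C7, and it carries O9. O9 links C5 to S2, and S2 also bears a methyl group and a doubly bonded oxygen.

The reaction: `C[Si](C)(C)O[C:7](=[CH2:4])[CH2:5][O:9][S@:2](C)=O>>C[Si](C)(C)O[C:7]([CH2:4][S@@:2](C)(=O)=[O:9])=[CH2:5]`.

As drawn, from left to right, this step is a [2,3] rearrangement of an allyl sulfinate to an allyl sulfone.

C4-S2 forms and C5-O9 breaks. C4-C7 drops to a single bond, C7-C5 rises to a double bond, and O9-S2 rises to a double bond. At the saddle point the reacting atoms S2, O9, C5, C7 and C4 form a ring of five atoms. New in the product is the carbon-sulfur link: S2 bears C4, the methyl group and two doubly bonded oxygens, one of them O9. C4 is now a methylene between C7 and S2, and C5 is a bare methylene end.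

Barriers from the reactant at its lowest located minimum, in electronic energy, in the gas phase, on geometries optimised at B3LYP-D3(BJ)/def2-SVP.

This step's barrier reads 38.4 kcal/mol at B3LYP-D3(BJ)/def2-SVP and 31.8 kcal/mol at B3LYP-D3(BJ)/def2-TZVP, a move by -6.6 kcal/mol.

For that change the class's median is -7.2 kcal/mol over 38 steps computed alike; eight of ten lie between -7.8 kcal/mol and -6.3 kcal/mol; this step lies inside that span.

An estimate for a next step of the class computed alike: its barrier at B3LYP-D3(BJ)/def2-SVP and the class's median on top, 0.9 kcal/mol either way, for the barrier at B3LYP-D3(BJ)/def2-TZVP; eight of ten or more of the counted steps bear that out.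

Taken as it is, this step's barrier at B3LYP-D3(BJ)/def2-SVP misses the one at B3LYP-D3(BJ)/def2-TZVP by 6.6 kcal/mol; adding the median gives 31.2 kcal/mol and leaves 0.6 kcal/mol: within the allowance.

This step is not among the 38 steps counted.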